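`[CH:3]#[CH:2].Brc1ccc(O[BH:8]Oc2ccc(Br)cc2)cc1`

Notes to self, starting with the reacting atoms and what hangs on them. B8 carries H8 and two aryloxy oxygens, while C3 and C2 each carry one hydrogen of their own and are joined to each other by a triple bond. The whole step as drawn: `[CH:3]#[CH:2].Brc1ccc(O[BH:8]Oc2ccc(Br)cc2)cc1>>Brc1ccc(O[B:8](Oc2ccc(Br)cc2)[CH:3]=[CH2:2])cc1`.

The step drawn here, read from left to right, is a hydroboration of an alkyne by a free monomeric borane, boron and hydrogen adding to one side over four centres.

Left side, two molecules. The small one is ethyne. The other is the borane, with three bonds at B8. Each of its oxygens links B8 to a benzene ring, and each ring has a bromine para to that oxygen. The two rings are drawn alike, so the borane holds one aryloxy group twice over.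

Right side, one molecule, and it holds every atom of both molecules on the left. It is a vinyl borane, with a vinyl group on B8 in the place of H8. Two bonds are new: C3-B8 and C2-H8. One bond is gone: B8-H8. H8 passes from B8 to C2. The link C3-C2 is a triple bond on the left and a double bond on the right. In the product, C3 holds B8 and its own hydrogen. C2 is now a methylene end, holding the former H8 and its own hydrogen.

Electronic energies in the gas phase are used throughout; the geometries come from B3LYP-D3(BJ)/def2-SVP and stay the same at both levels; a reaction energy is the difference between the separate, relaxed molecules of the two sides. This step's reaction energy reads -55.8 kcal/mol at B3LYP-D3(BJ)/def2-SVP and -50.7 kcal/mol at B3LYP-D3(BJ)/def2-TZVP: the reaction energy shifts by +5.1 kcal/mol. In this class, with 104 steps counted, the shift has a median of +4.4 kcal/mol, eight of ten from +4.0 kcal/mol to +5.3 kcal/mol; among those counted, this step lies inside that span. For a further step in this class, the reaction energy at B3LYP-D3(BJ)/def2-TZVP is estimated as the one at B3LYP-D3(BJ)/def2-SVP plus 4.4 kcal/mol, usually to within 0.9 kcal/mol, as far as that span reaches from the median; that margin is on the change of level alone. This step by the rule: -55.8 kcal/mol plus 4.4 kcal/mol comes to -51.4 kcal/mol, where B3LYP-D3(BJ)/def2-TZVP gives -50.7 kcal/mol; the two values lie 0.7 kcal/mol apart, inside the margin.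

How often such an estimate holds was counted on some computed cases of the class; for further cases it may hold less often.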